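The forecaster could see the drawn reaction `C(c1c(ccs1)C)(=CCC[N:7]1CC[C@@H]1CC(=O)O)c1c(C)ccs1.[CH3:3][Br:9]>>Cc1ccsc1C(=CCC[N@@+:7]1([CH3:3])CC[C@@H]1CC(=O)O)c1sccc1C.[Br-:9]`, the bonds that change, the level and the medium, and it could see no number of the calculation. As drawn, the step is an SN2 attack on an alkyl halide by a tertiary amine. The substrate holds a four-membered ring with one nitrogen, and a carboxylic acid arm stands on a carbon of that ring. The bromomethane offers a methyl carbon, C3, bonded to Br9. The reactants are two neutral molecules, and the products are a cation and a bromide anion.

The forecaster reasoned that N7 would attack C3 from the back and that bromide would leave in the same act. It expected a late transition state with considerable charge separation. The forecaster thought the methyl carbon an open target and bromide a good leaving group. It reasoned that three alkyl substituents should make N7 a reasonably strong nucleophile. The forecaster thought that the four-membered ring would expose the lone pair but also give it more s character. It reasoned that the carboxylic acid arm would matter most. The hydroxyl proton of that arm should reach the departing bromide and stabilise the developing charge. The forecaster argued that any contact between the acid and N7 in the reactants would have to be given up, which should offset part of the gain. The forecaster inferred a figure for the barrier from these arguments. It expected C3-Br9 to be stretched strongly at the saddle point. N7-C3 should there be clearly longer than in the product, with a figure guessed for each bond.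

Behind both geometries and energies stands OrbMol v2, which is a neural network potential. Counting starts at the two partners' complex, with gas-phase electronic energy, unless said otherwise. For this step the calculation returns a 26.5 kcal/mol barrier. The blind guess of 18.0 kcal/mol for the barrier proved 8.5 kcal/mol too low. The path was traced from one starting conformer.

The two changing bonds come next. Wiberg bond orders and charges are those of GFN2-xTB. For the breaking bond, the reactants have C3-Br9 of length 1.94 Å at the path's reactant end. The transition state shows a bond order of 0.56 for C3-Br9 at the saddle. That structure has C3-Br9 at 2.48 Å at the transition state, and the guess of 2.47 Å for C3-Br9 lay 0.01 Å too short. For the forming bond, the product has N7-C3 measuring 1.49 Å at the path's product end. The transition state shows a bond order of 0.38 for N7-C3 at the saddle. That structure has an N7-C3 distance of 1.95 Å in the transition structure, and the forecast of 2.08 Å for N7-C3 turned out 0.13 Å too long. The potential imitates ωB97M-V in def2-TZVPD.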